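What number is "the barrier" of the step `CC(C)[N:9]=[N+:1]=[N-:6].CCS(=O)(=O)[C:4]#[N:2]>>CCS(=O)(=O)[c:4]1[n:9](C(C)C)[n:1][n:6][n:2]1`, given that one saddle point can be quoted in several ways?

Two bonds have to be made: N9-C4 joins the azide nitrogen that carries the isopropyl group to the nitrile carbon, and N6-N2 joins the terminal azide nitrogen to the nitrile nitrogen. No bond is drawn as broken. C4-N2, the triple bond of the cyano group, and N1-N6 of the azide both remain as links between ring neighbours. The product has a five-membered ring of four nitrogen atoms and one carbon atom, and that carbon keeps the ethyl sulfonyl group. The step drawn here, read from left to right, is a 1,3-dipolar cycloaddition of an organic azide to a nitrile.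

Two questions are open. Which kind of energy is quoted, and from which zero is it counted? What follows is electronic energy at ωB97M-V/def2-TZVP on geometries from B3LYP-D3(BJ)/def2-SVP in the gas phase wherever nothing else is named, with each barrier counted from the separated molecules. On that convention the calculation places the saddle point at a barrier of 13.2 kcal/mol in electronic energy above the separated molecules at ωB97M-V/def2-TZVP//B3LYP-D3(BJ)/def2-SVP in the gas phase.

Now the kind of energy, one term at a time. What does the vibrational ground state do to this figure? The first correction leads to a barrier of 14.3 kcal/mol in electronic energy with zero-point energy above the separated molecules at ωB97M-V/def2-TZVP//B3LYP-D3(BJ)/def2-SVP in the gas phase. The thermal terms then yield a barrier of 13.8 kcal/mol in enthalpy above the separated molecules at ωB97M-V/def2-TZVP//B3LYP-D3(BJ)/def2-SVP in the gas phase.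

The quantity that enters the rate constant of a step is the thermodynamic potential at fixed temperature and pressure, taken as a difference between the transition state and the starting point of the count. With every mode treated as harmonic, the computed value is a barrier of 27.6 kcal/mol in free energy (harmonic, 1 atm) above the separated molecules at ωB97M-V/def2-TZVP//B3LYP-D3(BJ)/def2-SVP in the gas phase. A separate treatment of the low modes yields a barrier of 28.3 kcal/mol in free energy (low modes after Grimme, 1 atm) above the separated molecules at ωB97M-V/def2-TZVP//B3LYP-D3(BJ)/def2-SVP in the gas phase. The standard state is the final setting to change. The harmonic treatment then yields a barrier of 25.7 kcal/mol in free energy (harmonic, 1 M) above the separated molecules at ωB97M-V/def2-TZVP//B3LYP-D3(BJ)/def2-SVP in the gas phase. The low-mode treatment under that same standard state yields a barrier of 26.4 kcal/mol in free energy (low modes after Grimme, 1 M) above the separated molecules at ωB97M-V/def2-TZVP//B3LYP-D3(BJ)/def2-SVP in the gas phase.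

All of these figures start from the separated molecules. What happens if the count starts from the complex of the two molecules, the minimum at the reactant end of the path? From that zero the saddle point stands at a barrier of 18.6 kcal/mol in electronic energy above the complex of the two partners at ωB97M-V/def2-TZVP//B3LYP-D3(BJ)/def2-SVP in the gas phase. The same zero, with low modes treated separately, shows a barrier of 20.3 kcal/mol in free energy (low modes after Grimme, 1 atm) above the complex of the two partners at ωB97M-V/def2-TZVP//B3LYP-D3(BJ)/def2-SVP in the gas phase. The distance between the two zeros can also be stated directly: counted from the complex of the two partners the barrier in electronic energy at B3LYP-D3(BJ)/def2-SVP in the gas phase is 9.8 kcal/mol higher than counted from the separated molecules. The depth of the complex is no sharp number here: in a double-zeta basis close partners borrow each other's basis functions, and that lowers both the complex and the transition state by a few kcal/mol against the separated molecules.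

Where does the step lead once the ring has closed? The step shows a reaction energy in electronic energy between the minima at the two ends of the path at ωB97M-V/def2-TZVP//B3LYP-D3(BJ)/def2-SVP in the gas phase that comes to -37.8 kcal/mol. The geometry calculation yields a reaction energy in electronic energy between the minima at the two ends of the path at B3LYP-D3(BJ)/def2-SVP in the gas phase that comes to -35.5 kcal/mol.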